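Let us stand at the board and read the reactant `FC(F)(F)c1cccc(/[CH:1]=[CH:5]/[CH2:8][B:7]2OCCO2)c1` before anything moves. C1 carries the aryl ring, and that ring has a trifluoromethyl group in the position meta to C1. C5 carries one hydrogen and stands between C1 and C8. C8 is a methylene end, and it holds B7. Two oxygens of a cyclic diol ester are bonded to B7. Now we draw the whole step: `FC(F)(F)c1cccc(/[CH:1]=[CH:5]/[CH2:8][B:7]2OCCO2)c1>>FC(F)(F)c1cccc([C@@H:1]([CH:5]=[CH2:8])[B:7]2OCCO2)c1`. The step drawn here, read from left to right, is a 1,3-borotropic shift of an allylboron compound. Reading the two sides, we see that B7-C1 forms and B7-C8 breaks. C8-C5 rises to a double bond, and C1-C5 drops to a single bond.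

What can we say from the structures alone? The forecaster pictured B7 bridging C1 and C8 with its empty p orbital overlapping the allyl pi system. The forecaster reasoned that the two oxygens would donate lone-pair density into boron and blunt its Lewis acidity. It expected the bridging transition state to be much harder to reach than with only carbon substituents on boron. It thought the aryl group on C1 would help a little, and that the trifluoromethyl group would work slightly against any cationic character at C1. For the end of the step, the forecaster reasoned that losing the conjugation between alkene and ring would cost energy, and that a benzylic, more substituted carbon-boron bond would repay only part of that cost. It expected the product to lie above the reactant.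

Now we ask how high the climb is. For what follows, energies are given in electronic energy at ωB97M-V/def2-TZVP//B3LYP-D3(BJ)/def2-SVP in the gas phase, unless something else is named, and a barrier is counted from the reactant at its lowest located minimum. For this step we get a barrier in electronic energy above the reactant at its lowest located minimum at ωB97M-V/def2-TZVP//B3LYP-D3(BJ)/def2-SVP in the gas phase that comes to 40.5 kcal/mol. The blind forecast of 33.0 kcal/mol for the barrier in electronic energy above the reactant at its lowest located minimum at ωB97M-V/def2-TZVP//B3LYP-D3(BJ)/def2-SVP in the gas phase lies 7.5 kcal/mol under the calculated value.

Turning to the level of theory, keeping the structures of the saddle point and of the minima on both sides as B3LYP-D3(BJ)/def2-SVP gave them, the barrier in electronic energy above the reactant at its lowest located minimum in the gas phase is 41.9 kcal/mol at B3LYP-D3(BJ)/def2-SVP, 37.0 kcal/mol at PBE0-D3(BJ)/def2-SVP, 39.7 kcal/mol at ωB97X-D/def2-SVP, 41.5 kcal/mol at ωB97X-D/def2-TZVP and 40.5 kcal/mol at ωB97M-V/def2-TZVP. We begin with the level that built the geometries: in electronic energy in the gas phase, the change from B3LYP-D3(BJ)/def2-SVP to PBE0-D3(BJ)/def2-SVP//B3LYP-D3(BJ)/def2-SVP lowers the barrier, counted from the reactant at its lowest located minimum, by 4.9 kcal/mol. Next on the board, in electronic energy in the gas phase, the change from B3LYP-D3(BJ)/def2-SVP to ωB97X-D/def2-SVP//B3LYP-D3(BJ)/def2-SVP lowers the barrier, counted from the reactant at its lowest located minimum, by 2.2 kcal/mol. For our third comparison, in electronic energy in the gas phase, the change from B3LYP-D3(BJ)/def2-SVP to ωB97X-D/def2-TZVP//B3LYP-D3(BJ)/def2-SVP moves the barrier, counted from the reactant at its lowest located minimum, by 0.3 kcal/mol, which counts as about the same.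

The last thing we vary around this barrier is the medium. We write down that going from the gas phase to a conductor-like polarizable continuum model of acetonitrile at B3LYP-D3(BJ)/def2-SVP, in electronic energy, moves the barrier, counted from the reactant at its lowest located minimum, by 0.1 kcal/mol, which counts as about the same, and that going from the gas phase to the SMD (solvation model based on density) continuum model of acetonitrile at B3LYP-D3(BJ)/def2-SVP, in electronic energy, moves the barrier, counted from the reactant at its lowest located minimum, by 0.6 kcal/mol, which counts as about the same. In the same way, going from the gas phase to a conductor-like polarizable continuum model of toluene at B3LYP-D3(BJ)/def2-SVP, in electronic energy, moves the barrier, counted from the reactant at its lowest located minimum, by 0.0 kcal/mol, which counts as about the same, and going from the gas phase to the SMD (solvation model based on density) continuum model of toluene at B3LYP-D3(BJ)/def2-SVP, in electronic energy, moves the barrier, counted from the reactant at its lowest located minimum, by 0.5 kcal/mol, which counts as about the same.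

Where does the step lead? The path ends with a reaction energy of 4.2 kcal/mol in electronic energy between the minima at the two ends of the path at ωB97M-V/def2-TZVP//B3LYP-D3(BJ)/def2-SVP in the gas phase. We also have a reaction energy of 5.9 kcal/mol in electronic energy between the minima at the two ends of the path at B3LYP-D3(BJ)/def2-SVP in the gas phase. The calculation adds a reaction energy of 4.3 kcal/mol in electronic energy between the separate, relaxed molecules of the two sides at ωB97M-V/def2-TZVP//B3LYP-D3(BJ)/def2-SVP in the gas phase. The blind forecast of 3.0 kcal/mol for the reaction energy in electronic energy between the separate, relaxed molecules of the two sides at ωB97M-V/def2-TZVP//B3LYP-D3(BJ)/def2-SVP in the gas phase lies 1.3 kcal/mol under the calculated value and counts as a hit.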